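As a synthetic chemist I read the drawing before I look at any number, so here it is: `CO[C@@:9]1(C)[CH-:3][N:6]1C(C)=[NH2+]>>CO/[C:9](C)=[CH:3]/[N:6]=C(\C)N`. On the left, C9 carries a methoxy group and a methyl group. C3 carries a single hydrogen and the formal negative charge. N6 carries a side chain whose central carbon holds a methyl group and a double bond to a nitrogen with two hydrogens and the formal positive charge.

The reactant contains a three-membered ring made of one nitrogen and two carbons. Its ring atoms are C9, C3 and N6. C9 is drawn as a stereocentre, with four different neighbours: the oxygen of the methoxy group, the methyl carbon, C3 and N6. The negative charge stands on C3, directly beside C9, and C9 is the carbon that loses N6.

On the right the ring is gone and the molecule is an open chain. C9-N6 breaks, and C9-C3 rises to a double bond. C9 keeps its methoxy and methyl groups but now has three neighbours, so the stereocentre has disappeared. In the side chain the double bond now runs to N6, the outer nitrogen is a plain amino group, and neither formal charge remains.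

That leaves a few practical questions. How high is the barrier to opening this ring? Where on the path does the transition state lie? Does the path run straight through, or does it stop somewhere on the way?

Two conventions apply to the numbers below. Throughout, energies are given in electronic energy at B3LYP-D3(BJ)/def2-SVP in the gas phase, unless something else is named, and a barrier is counted from the minimum at the reactant end of the path. In the same way, by bond order is meant the Wiberg bond order in the IAO basis.

The bond to watch along the path is C9-N6, the ring bond that breaks. 2% into the stretch of the path in which the bonds change, the electronic energy at B3LYP-D3(BJ)/def2-SVP in the gas phase stands at 1.9 kcal/mol above the minimum at the reactant end of the path; C9-N6 is 1.51 Å long (bond order 0.80).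

Now for the top of the climb. The calculation gives a barrier in electronic energy above the minimum at the reactant end of the path at B3LYP-D3(BJ)/def2-SVP in the gas phase that comes to 4.5 kcal/mol. Alongside comes a barrier in electronic energy above the minimum at the reactant end of the path at ωB97M-V/def2-TZVP//B3LYP-D3(BJ)/def2-SVP in the gas phase that comes to 4.0 kcal/mol.

Next comes the question of place. On the path, the transition state comes at 45% of the stretch of the path in which the bonds change, and judged by how far the bond changes have come, the transition state is early.

What does the ring bond look like at the saddle point? 45% into the stretch of the path in which the bonds change, the electronic energy at B3LYP-D3(BJ)/def2-SVP in the gas phase stands at 4.5 kcal/mol above the minimum at the reactant end of the path; C9-N6 is 1.70 Å long (bond order 0.56).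

At what point along the stretch does this bond reach its midpoint? C9-N6 is half changed at 54% of the stretch of the path in which the bonds change.

Does the path stop anywhere along the way? The path runs in one stage.

The remaining place to look lies at the close of the stretch, with the same ring bond in view. 98% into the stretch of the path in which the bonds change, the electronic energy at B3LYP-D3(BJ)/def2-SVP in the gas phase stands at 10.7 kcal/mol below the minimum at the reactant end of the path; C9-N6 is 2.12 Å long (bond order 0.07). The point at 98% of that stretch is not the path's end: its energy stands 53.4 kcal/mol above the minimum at the product end of the path. The step has a -64.1 kcal/mol reaction energy in electronic energy between the minima at the two ends of the path at B3LYP-D3(BJ)/def2-SVP in the gas phase.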